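Which groups sit on the reacting atoms? The reaction as drawn is `CC[C:9](C)=[N+:7]=[N-:3].FC(F)(F)OC[C:4]#[CH:8]>>CC[C@:9]1(C)[N:7]=[N:3][C:4](COC(F)(F)F)=[CH:8]1`. On the diazo side, C9 carries a methyl group and an ethyl group and is bound to N7, with N3 at the end of the chain. On the alkyne side, C8 carries a hydrogen, and C4 carries a methylene group joined through oxygen to the trifluoromethyl group.

The step drawn here, read from left to right, is a 1,3-dipolar cycloaddition of a diazo compound to an alkyne.

C9-C8 forms and N3-C4 forms, and these two new bonds close a ring of five atoms in the product.

What should the structures promise? The forecaster reasoned that the two alkyl groups on C9 would make the dipole a more nucleophilic partner. It reasoned that the substituent on C4 would lower the empty orbital of the alkyne. The same alkyl groups were expected to hamper the forming C9-C8 bond, so the two effects should pull against each other. For the reaction energy, the forecaster reasoned that two pi bonds would give way to two sigma bonds. It expected a step that releases energy, and it thought the quaternary centre at C9 would trim that release slightly.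

Before any number, what exactly is being counted? The level is ωB97M-V/def2-TZVP//B3LYP-D3(BJ)/def2-SVP in the gas phase, the energies are given in electronic energy and a barrier is counted from the separated molecules, unless something else is named.

How high is the saddle point on those terms? The calculation finds a barrier of 8.2 kcal/mol at ωB97M-V/def2-TZVP//B3LYP-D3(BJ)/def2-SVP in the gas phase, in electronic energy, above the separated molecules.

The blind forecast of 14.0 kcal/mol for the barrier in electronic energy above the separated molecules at ωB97M-V/def2-TZVP//B3LYP-D3(BJ)/def2-SVP in the gas phase was 5.8 kcal/mol too high.

Is bare electronic energy enough? Zero-point energy is the vibrational energy that a molecule keeps even in its lowest state. With that term the saddle point stands at a barrier of 9.0 kcal/mol at ωB97M-V/def2-TZVP//B3LYP-D3(BJ)/def2-SVP in the gas phase, in electronic energy with zero-point energy, above the separated molecules. Enthalpy comes next, with a barrier of 8.6 kcal/mol at ωB97M-V/def2-TZVP//B3LYP-D3(BJ)/def2-SVP in the gas phase, in enthalpy, above the separated molecules.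

What does free energy do? At B3LYP-D3(BJ)/def2-SVP in the gas phase, free energy (harmonic, 1 atm) in place of electronic energy raises the barrier, counted from the separated molecules, by 13.4 kcal/mol. That leaves a barrier of 21.6 kcal/mol at ωB97M-V/def2-TZVP//B3LYP-D3(BJ)/def2-SVP in the gas phase, in free energy (harmonic, 1 atm), above the separated molecules. Treating the low modes differently gives a barrier of 22.6 kcal/mol at ωB97M-V/def2-TZVP//B3LYP-D3(BJ)/def2-SVP in the gas phase, in free energy (low modes after Grimme, 1 atm), above the separated molecules. And the standard state? Changing it as well gives a barrier of 20.7 kcal/mol at ωB97M-V/def2-TZVP//B3LYP-D3(BJ)/def2-SVP in the gas phase, in free energy (low modes after Grimme, 1 M), above the separated molecules. With harmonic low modes, the same change gives a barrier of 19.7 kcal/mol at ωB97M-V/def2-TZVP//B3LYP-D3(BJ)/def2-SVP in the gas phase, in free energy (harmonic, 1 M), above the separated molecules.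

All of these count from the separated molecules. Is that the right zero? The two partners also form a complex at the reactant end of the path. Counted from it, the step has a barrier of 12.3 kcal/mol at ωB97M-V/def2-TZVP//B3LYP-D3(BJ)/def2-SVP in the gas phase, in electronic energy, above the complex of the two partners. The same zero serves for free energy, with a barrier of 14.6 kcal/mol at ωB97M-V/def2-TZVP//B3LYP-D3(BJ)/def2-SVP in the gas phase, in free energy (low modes after Grimme, 1 M), above the complex of the two partners.

How far apart do the two zeros lie? Counted from the complex of the two partners the barrier in electronic energy at B3LYP-D3(BJ)/def2-SVP in the gas phase is 5.5 kcal/mol higher than counted from the separated molecules. The depth of the complex is no sharp number here: in a double-zeta basis close partners borrow each other's basis functions, and that lowers both the complex and the transition state by a few kcal/mol against the separated molecules.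

Where does the step lead? The path ends with a reaction energy of -58.1 kcal/mol at ωB97M-V/def2-TZVP//B3LYP-D3(BJ)/def2-SVP in the gas phase, in electronic energy, between the minima at the two ends of the path. The same two minima also have a reaction energy of -53.4 kcal/mol at B3LYP-D3(BJ)/def2-SVP in the gas phase, in electronic energy, between the minima at the two ends of the path. The separated molecules and the product show a reaction energy of -63.3 kcal/mol at ωB97M-V/def2-TZVP//B3LYP-D3(BJ)/def2-SVP in the gas phase, in electronic energy, between the separate, relaxed molecules of the two sides.

The blind forecast of -42.0 kcal/mol for the reaction energy in electronic energy between the separate, relaxed molecules of the two sides at ωB97M-V/def2-TZVP//B3LYP-D3(BJ)/def2-SVP in the gas phase was 21.3 kcal/mol too high.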